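The bonds to be made in `Fc1c(F)c(F)c([C:1]#[N+:2][CH2-:7])c(F)c1F.CN(C)[C:9]#[N:3]>>CN(C)[C:9]1=[N:3][CH2:7][N:2]=[C:1]1c1c(F)c(F)c(F)c(F)c1F` are C1-C9 and C7-N3, and no bond is drawn as breaking. The step drawn here, read from left to right, is a 1,3-dipolar cycloaddition of a nitrile ylide to a cyano group.

The left side holds two separate molecules. The nitrile ylide `[CH2-:7][N+:2]#[C:1]c1c(F)c(F)c(F)c(F)c1F` has a chain of three reacting atoms, C1, N2 and C7. C1 carries a phenyl ring with five fluorine atoms and is triple-bonded to N2, which bears a formal positive charge. C7 is a methylene end with a formal negative charge, joined to N2 by a single bond. The second molecule, `CN(C)[C:9]#[N:3]`, has a cyano group in which C9 is triple-bonded to N3, and C9 carries a dimethylamino group through that group's nitrogen. N3 has no substituent.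

The right side holds one molecule, `CN(C)[C:9]1=[N:3][CH2:7][N:2]=[C:1]1c1c(F)c(F)c(F)c(F)c1F`, with no formal charges. Its five-membered ring consists of three carbons and two nitrogens. The new bond C1-C9 joins the ylide carbon that bears the fluorinated phenyl ring to the cyano carbon, and the new bond C7-N3 joins the methylene end to the cyano nitrogen. C9-N3, a triple bond on the left, is a double bond on the right. The carbon-nitrogen triple bond of the ylide is also a double bond in the ring. C9 now stands between the ring's two carbon-nitrogen double bonds, one of its own and one at its neighbour C1.

Reaction energies are differences between the separate, relaxed molecules of the two sides; the geometries come from B3LYP-D3(BJ)/def2-SVP and stay the same at both levels; the energies are electronic, in the gas phase. This step's reaction energy is -67.2 kcal/mol at B3LYP-D3(BJ)/def2-SVP and -61.0 kcal/mol at B3LYP-D3(BJ)/def2-TZVP: the reaction energy shifts by +6.2 kcal/mol. Among the 54 steps counted for this class, the shift has a median of +6.1 kcal/mol, eight of ten from +5.5 kcal/mol to +6.6 kcal/mol; among those counted, this step lies inside that span. With a further step of this class in hand, the reaction energy at B3LYP-D3(BJ)/def2-TZVP is estimated as the one at B3LYP-D3(BJ)/def2-SVP plus 6.1 kcal/mol, give or take 0.6 kcal/mol, that span's farthest reach from its median; that margin is on the change of level alone. Worked on this step, -67.2 kcal/mol plus 6.1 kcal/mol makes -61.1 kcal/mol; the value computed at B3LYP-D3(BJ)/def2-TZVP is -61.0 kcal/mol, a gap of 0.1 kcal/mol, inside the margin; without the median shift the two values lie 6.2 kcal/mol apart. This step's reaction energy is better taken from ωB97M-V/def2-TZVP, which on the same geometries gives -70.9 kcal/mol.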